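I begin with what the forecaster could see: the structures, the bonds that change, the level and the medium. It could see no number of the calculation. So I take the same view and read the drawing.

`Cl[C:4](CCC/[CH:8]=[CH:6]/[CH:2]=[CH2:3])=[CH2:7]>>Cl[C@@:4]12CCC[C@H:8]1[CH:6]=[CH:2][CH2:3][CH2:7]2`

C4 carries the chlorine and is double-bonded to C7. Three methylene groups link C4 to C8. From C8 the chain runs through C6 and C2 to the methylene end C3, with double bonds at C8-C6 and C2-C3. Two bonds form: C3-C7 and C8-C4. C2-C6 rises to a double bond. C3-C2, C6-C8 and C7-C4 each drop to a single bond. The product has a six-membered ring fused to a five-membered ring, and the chlorine sits on a fusion carbon.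

The step drawn here, read from left to right, is an intramolecular Diels-Alder reaction.

Now the forecaster's reasoning, step by step. The forecaster judged the chlorine-bearing double bond to be essentially unactivated. It expected the trans ring fusion to be awkward for a three-carbon tether. Both points should push the barrier up. The tether should also spare some entropic cost.

Next, the two forming bonds. The forecaster expected C3-C7 to be the shorter one at the saddle point. It reasoned that this bond joined two unhindered terminal methylene carbons. C8-C4 should stay longer because C4 carried both the chlorine and the tether. For the look of the saddle point, the forecaster expected a central transition state.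

That is the whole forecast. I turn to the calculation. Its ring fusion at the saddle point is trans. The path has a single stage. The level is ωB97M-V/def2-TZVP//B3LYP-D3(BJ)/def2-SVP in the gas phase, the energies are given in free energy (harmonic, 1 M) and a barrier is counted from the minimum at the reactant end of the path, unless something else is named.

How high is the climb? Level after level on the same structures (the saddle point and the minima on both sides, from B3LYP-D3(BJ)/def2-SVP), the barrier in free energy (harmonic, 1 M) above the minimum at the reactant end of the path in the gas phase reads 23.8 kcal/mol at B3LYP-D3(BJ)/def2-SVP, 28.4 kcal/mol at B3LYP/6-31G(d), 21.0 kcal/mol at PBE0-D3(BJ)/def2-SVP, 30.2 kcal/mol at ωB97X-D/def2-TZVP and 28.1 kcal/mol at ωB97M-V/def2-TZVP. The blind forecast of 29.0 kcal/mol for the barrier in free energy (harmonic, 1 M) above the minimum at the reactant end of the path at ωB97M-V/def2-TZVP//B3LYP-D3(BJ)/def2-SVP in the gas phase turned out 0.9 kcal/mol too high, which counts as a hit. The step as a whole carries a -32.7 kcal/mol reaction energy in free energy (harmonic, 1 M) between the minima at the two ends of the path at ωB97M-V/def2-TZVP//B3LYP-D3(BJ)/def2-SVP in the gas phase.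

I go to the geometry now, one bond at a time. The optimised structure has C3-C7 measuring 2.19 Å at the transition state. The forecast of 2.15 Å for C3-C7 turned out 0.04 Å too short, which counts as a hit. On the second forming bond, the saddle point shows C8-C4 measuring 2.29 Å. The forecast of 2.38 Å for C8-C4 turned out 0.09 Å too long, which counts as a hit. For scale, the finished bonds come out with C3-C7 measuring 1.54 Å at the product end of the path and C8-C4 measuring 1.53 Å.

What moves at the saddle point? The motion across it carries a single imaginary frequency of 504i cm-1. Of the stretching of the two forming bonds in the imaginary mode, C3-C7 makes up 57%.

Then the electrons, and how far each bond has come. The bond orders are of Wiberg's kind, in the IAO basis and the charges are IAO charges, at B3LYP-D3(BJ)/def2-SVP. The two new bonds stand at a C3-C7 bond order of 0.41 at the transition state and a C8-C4 bond order of 0.31. Along the old chain I read a C2-C6 bond order of 1.38, a C3-C2 bond order of 1.49 and a C6-C8 bond order of 1.49. The old double bond at the chlorine carbon has a C7-C4 bond order of 1.49.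

I put those on a scale from reactant to product. C3-C7 stands at 41% of its change in bond order. C8-C4 stands at 32% of its change in bond order. On average the two forming bonds stand at 37% of their change in bond order. The blind forecast that the transition state would be central does not hold: this is an early transition state.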